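`COc1ccc(C(=O)O)cc1C[C@@H]1C(C)(C)C(=O)C=C[C@@]1(C)[OH:3].Cn1cc[n+:7]([C:6](C)=O)c1.CC(C)C(=O)[O-:9]`

What is the barrier of the step drawn here, and what do the bonds around C6 and H3 look like at its transition state? The drawn reaction is `COc1ccc(C(=O)O)cc1C[C@@H]1C(C)(C)C(=O)C=C[C@@]1(C)[OH:3].Cn1cc[n+:7]([C:6](C)=O)c1.CC(C)C(=O)[O-:9]>>COc1ccc(C(=O)O)cc1C[C@@H]1C(C)(C)C(=O)C=C[C@@]1(C)[O:3][C:6](C)=O.CC(C)C(=O)[OH:9].Cn1cc[n:7]c1`. The change drawn is an acyl transfer from an acyl imidazolium ion to an alcohol, with a carboxylate taking the proton.

In the substrate, O3 is a hydroxyl oxygen carrying H3, and the ring carbon bearing O3 also bears a methyl group. In the acetyl methylimidazolium, the acetyl carbon C6 is bonded to the ring nitrogen N7, which is drawn with the positive charge. In the isobutyrate, O9 is drawn with the negative charge. On the product side, O3-C6 and H3-O9 are new bonds, while C6-N7 and O3-H3 are lost. The imidazole is neutral there, and O3 bears the acetyl group.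

The forecaster was shown the structures, the changing bonds, the method and the questions, and no number. The forecaster reasoned that the reactants would form a tight ion pair in the gas phase. Reaching the transition state should cost some of that attraction. The methyl group and the neighbouring ring substituent should hinder approach to C6. Against this, the acyl imidazolium should be a very strong electrophile with an excellent neutral leaving group. The base should sit in place, so no separate charged oxonium intermediate would be needed. The forecaster judged the barrier from this balance. For the proton, the forecaster reasoned that O3 would become far more acidic as it bonded to the cationic acyl carbon. H3 should therefore lie close to the midpoint between the two oxygens, slightly nearer O9.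

A neural network potential named OrbMol v2 provided structures and energies. The potential was trained to match ωB97M-V/def2-TZVPD. A small network taught on related steps at the potential's target DFT level corrected the electronic energies. Counting starts at the starting minimum, with gas-phase electronic energy; in that minimum the molecules lie together as a single complex. The calculation shows a barrier that comes to 12.1 kcal/mol; the blind guess of 16.0 kcal/mol for the barrier proved 3.9 kcal/mol too high. This step carries a reaction energy that comes to -7.7 kcal/mol from one end of the path to the other, where the products remain together as one complex. The barrier starts from a single conformer and arrangement of the partners, and a lower one may exist.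

Wiberg bond orders come from GFN2-xTB. Around the acetyl carbon stand O3-C6 with a bond order of 0.46 at the saddle point and C6-N7 with a bond order of 0.80. Around the proton stand O3-H3 with a bond order of 0.16 and H3-O9 with a bond order of 0.67.

The new bond to the acetyl carbon shows O3-C6 of length 1.36 Å at the end of the path and O3-C6 measuring 1.82 Å in the transition structure. The bond to the imidazole nitrogen shows C6-N7 of length 1.45 Å at the path's start and C6-N7 measuring 1.53 Å at the transition state.

The bond that H3 gives up shows O3-H3 at 0.99 Å at the path's reactant end and O3-H3 measuring 1.48 Å at the transition state. The forecast of 1.24 Å for O3-H3 came out 0.24 Å too short. Turning to the carboxylate oxygen, the new bond shows an H3-O9 length of 0.98 Å at the product end of the path and H3-O9 measuring 1.05 Å at the saddle. The guess of 1.19 Å for H3-O9 turned out 0.14 Å too long. Zero-point energy is not part of the electronic energies, and a hydrogen moves in this step. The path ends with the imidazole off the carbon, and a shallow adduct in between cannot be ruled out at the reference level.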